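`CC[C:6](=O)[NH:7][CH:3](N)[O:4]C`

C6-O4 forms, N7-C6 breaks and C3-O4 breaks in this reaction: `CC[C:6](=O)[NH:7][CH:3](N)[O:4]C>>[H]/[N:7]=[CH:3]\N.CC[C:6](=O)[O:4]C`. Steps of two public data sets, computed anew, with the same pattern of forming, breaking and order-changing bonds between the same elements make up its class.

The starting molecule, `CC[C:6](=O)[NH:7][CH:3](N)[O:4]C`, is a single open chain with no ring and no formal charge. At one end stands a propanoyl group: C6 is the carbonyl carbon, with its double-bonded oxygen and an ethyl group. C6 is bonded to N7, the amide nitrogen, which carries one hydrogen and links on to C3. C3 bears three groups besides N7: one hydrogen, an amino group, and O4, the oxygen of a methoxy group. C3 therefore holds two nitrogens and one oxygen, and O4 has the methyl group as its other partner.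

One molecule goes in and two come out. N7-C6 breaks and C3-O4 breaks, which takes the propanoyl group off N7 and the methoxy group off C3. C6-O4 forms, joining the methoxy oxygen to the carbonyl carbon. At the saddle point the reacting atoms C6, O4, C3 and N7 form a ring of four atoms. As drawn, each hydrogen stays on its atom: the one on N7 stays on N7, and the one on C3 stays on C3. The ethyl group, the carbonyl oxygen, the methyl group and the amino group stand outside the bonds that change. What is new in the products is the ester `CC[C:6](=O)[O:4]C`, methyl propanoate, with O4 on C6, and `[H]/[N:7]=[CH:3]\N`, where C3-N7 rises to a double bond and C3 bears its hydrogen and amino group.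

The geometries come from B3LYP-D3(BJ)/def2-SVP; the barriers, electronic energies in the gas phase, count from the minimum at the reactant end of the path. At B3LYP/def2-SVP this step's barrier is 39.9 kcal/mol, at B3LYP-D3(BJ)/def2-SVP 39.8 kcal/mol: a move by -0.1 kcal/mol. Of its class 143 steps are computed alike: for them that move has a median of -0.3 kcal/mol, and eight of ten lie between -1.0 kcal/mol and +0.3 kcal/mol: this step lies inside that span. The class's median move, -0.3 kcal/mol, is small: what counts on a next step of this class computed alike is the allowance: the barrier at B3LYP/def2-SVP with the median added came within 0.7 kcal/mol of the barrier at B3LYP-D3(BJ)/def2-SVP in eight of ten or more of these steps. This step's own sum, 39.6 kcal/mol, misses its barrier at B3LYP-D3(BJ)/def2-SVP by 0.2 kcal/mol: within the allowance; taken as it is, the barrier at B3LYP/def2-SVP misses that at B3LYP-D3(BJ)/def2-SVP by 0.1 kcal/mol; this step is one of the 143 steps counted.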